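The forecaster saw the drawn structures and the bonds that change, and it saw no number of the calculation. On the left stands `CC[C:8]1=[CH:1][C:7](=O)[C@@H:2]1F`, a four-membered ring. On the right stands `CC/[C:8]([CH:1]=[C:7]=O)=[CH:2]/F`, an open chain. In the ring, C7 carries the carbonyl oxygen, C2 carries the fluorine, C8 carries the ethyl group and C1 carries a hydrogen. C7-C2 breaks. C7-C1 rises to a double bond, C8-C2 rises to a double bond, and C1-C8 drops to a single bond. As drawn, from left to right, this step is an electrocyclic ring opening of a cyclobutenone to a vinylketene.

Which way should the fluorine on C2 turn as the ring opens? The forecaster inferred from the product that the fluorine would end on the same side of the new double bond as the ketene branch. It inferred that the fluorine would have to turn inward toward the breaking bond. It reasoned that an electronegative atom with lone pairs should prefer to rotate outward. Its filled orbitals would then stay clear of the breaking sigma bond as that bond took on pi character. An inward turn should force exactly that repulsive overlap.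

What would that cost? The forecaster concluded that this path would be more demanding than the outward path. It also expected this path to be more demanding than the opening of the ring without a substituent. It judged that the barrier would be the intrinsic cost of opening such a ring plus a penalty for the inward turn. The forecaster guessed a single figure from those two parts.

And the transition state? The forecaster reasoned that the disfavoured rotation would delay the product-like geometry. It concluded that the saddle point would still count as central for a bond-breaking step of this type. It expected C7-C2 to be stretched from a normal single bond to a length that it also guessed.

How far does C7-C2 stretch in the calculation? The optimised structures have C7-C2 measuring 1.57 Å at the reactant end of the path and C7-C2 measuring 2.12 Å at the transition state. The forecast of 2.15 Å for C7-C2 came out 0.03 Å too long, which counts as a hit.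

Next comes the energy of the step. Energies are given in electronic energy at ωB97M-V/def2-TZVP//B3LYP-D3(BJ)/def2-SVP in the gas phase, unless something else is named, and a barrier is counted from the minimum at the reactant end of the path. This step carries a reaction energy of -0.6 kcal/mol in electronic energy between the minima at the two ends of the path at ωB97M-V/def2-TZVP//B3LYP-D3(BJ)/def2-SVP in the gas phase.

How high is the climb between those ends? In the calculation, keeping the structures of the saddle point and of the minima on both sides as B3LYP-D3(BJ)/def2-SVP gave them, the barrier in electronic energy above the minimum at the reactant end of the path in the gas phase is 35.0 kcal/mol at B3LYP-D3(BJ)/def2-SVP, 35.6 kcal/mol at B3LYP-D3(BJ)/6-31G(d), 38.0 kcal/mol at PBE0-D3(BJ)/def2-SVP, 37.3 kcal/mol at PBE0-D3(BJ)/def2-TZVP and 38.5 kcal/mol at ωB97M-V/def2-TZVP. The blind forecast of 36.0 kcal/mol for the barrier in electronic energy above the minimum at the reactant end of the path at ωB97M-V/def2-TZVP//B3LYP-D3(BJ)/def2-SVP in the gas phase came out 2.5 kcal/mol too low.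

What remains is the look of the transition state. The charges are IAO charges and the bond orders are of Wiberg's kind, in the IAO basis, at B3LYP-D3(BJ)/def2-SVP. Consider the two carbons of the breaking bond. The calculation assigns a charge of 0.35 e on C7 at the reactant end of the path and a charge of 0.40 e on C7 at the transition state. The other end of that bond carries a charge of 0.12 e on C2 at the reactant end of the path and a charge of 0.04 e on C2 at the transition state.

How far have the bonds come at the transition state? The breaking bond stands as C7-C2 with a bond order of 0.40, beside C7-C1 with a bond order of 1.35. The remaining pair is C8-C2 with a bond order of 1.30 and C1-C8 with a bond order of 1.37. C7-C2 has covered 59% of the way to its product bond order. Along the path the bonds change in one stage. As to where the saddle point sits on the path, the blind forecast that the transition state would be central holds: the saddle point is central.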